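The case discussed in this section is the opening of a three-membered ring, and the drawn structures already fix what surrounds the reacting atoms. In the reactant `[H]/N=C\[N@+:7]1(O)[CH-:3][C@H:1]1C` the ring is made of N7, C3 and C1. N7 bears a formal positive charge and four substituents: the two ring carbons, a hydroxyl group, and the carbon of an imine unit whose nitrogen carries a hydrogen. C3 is drawn as a carbanion with one hydrogen, bonded only to N7 and C1 besides. C1 is a stereocentre holding one hydrogen and a methyl group. The formal charges thus sit on neighbouring ring atoms.

In the product `[H]/N=C\[N:7](O)/[CH:3]=[CH:1]\C` there is no ring and no formal charge. N7 keeps its hydroxyl group, its imine substituent and its link to C3. The N7-C1 bond breaks. C3-C1 rises to a double bond, with the methyl group at one end of the alkene and N7 at the other. The three reacting atoms are the ring itself, so the transition state has the shape of a ring of three atoms.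

Three questions remain open after this reading. Does the opening pass through any intermediate? Where on the path does the transition state lie? How high is the barrier, and how long is N7-C1 at the top?

On the course of the path, the calculation gives a plain statement: the path runs in one stage. Two conventions are needed for what comes next. For the bonding descriptors, the charges are IAO charges and the bond orders are of Wiberg's kind, in the IAO basis. For the energies, what follows is electronic energy at B3LYP-D3(BJ)/def2-SVP in the gas phase wherever nothing else is named, with each barrier counted from the minimum at the reactant end of the path.

The place to look is the bond from the ammonium nitrogen to the methyl-bearing carbon, taken at the top of the profile. According to the calculation, the transition state comes at 46% of the stretch of the path in which the bonds change. At that position, 46% into the stretch of the path in which the bonds change, the electronic energy at B3LYP-D3(BJ)/def2-SVP in the gas phase stands at 7.7 kcal/mol above the minimum at the reactant end of the path; N7-C1 is 1.80 Å long (bond order 0.52). The calculation also classifies this saddle point: judged by how far the bond changes have come, the transition state is early. For the breaking bond itself, the calculation finds that N7-C1 is half changed at 55% of the stretch of the path in which the bonds change.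

The height of the profile is then the matter at hand. The path's own value is a barrier of 7.7 kcal/mol in electronic energy above the minimum at the reactant end of the path at B3LYP-D3(BJ)/def2-SVP in the gas phase. A single-point evaluation on the same geometries gives a barrier of 11.2 kcal/mol in electronic energy above the minimum at the reactant end of the path at ωB97M-V/def2-TZVP//B3LYP-D3(BJ)/def2-SVP in the gas phase.

What remains to inspect is the product side of the saddle point, again through the separation of N7 and C1 and the energy that goes with it. The calculation shows that 74% into the stretch of the path in which the bonds change, the electronic energy at B3LYP-D3(BJ)/def2-SVP in the gas phase stands at 2.5 kcal/mol above the minimum at the reactant end of the path; N7-C1 is 1.95 Å long (bond order 0.28).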